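`Fc1ccc([C:5]2=[CH:9][CH:2]=[CH:1][C@@H:6]2[SiH3:3])cc1>>Fc1ccc([C@@:5]2([SiH3:3])[CH:9]=[CH:2][CH:1]=[CH:6]2)cc1`

`F[C:5]1=[CH:9][CH:2]=[CH:1][C@H:6]1[SiH3:3]>>F[C@:5]1([SiH3:3])[CH:9]=[CH:2][CH:1]=[CH:6]1`

Read from left to right, both reactions drawn here are of one class: each is a [1,5]-sigmatropic shift of a silyl group around a cyclopentadiene ring.

The 4-fluorophenyl member and the fluoro member share one skeleton: a five-membered carbon ring with two double bonds and a silyl group on its one saturated carbon, which also bears a hydrogen. In the labelled reactants, that saturated carbon is C6, with C5 and C1 as its ring neighbours. The ring double bonds are C5-C9 and C2-C1. In both members, Si3-C5 forms and Si3-C6 breaks, and the silyl group, with its three hydrogens intact, ends up on the ring neighbour of its starting carbon. Within the ring, C5-C9 and C2-C1 drop to single bonds, while C6-C1 and C9-C2 rise to double bonds. The one group that is changed stands on C5: a 4-fluorophenyl ring in the 4-fluorophenyl member, a single fluorine atom in the fluoro member. It therefore sits directly on the atom that gains the bond to silicon, and next to C6, the atom that loses its bond to silicon. In each product, C5 is the saturated ring carbon, carrying the silyl group and the changed group, and C6 keeps its hydrogen.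

Both kinds of energy are computed on one set of geometries, optimised at B3LYP-D3(BJ)/def2-SVP, with the harmonic frequencies from there; either member's barrier starts from the reactant at its lowest located minimum; a gap is called only where it is larger than 1.0 kcal/mol; every barrier below is computed at B3LYP-D3(BJ)/def2-SVP in the gas phase; a free energy here means 298.15 K and an ideal gas at 1 atm for every molecule.

The 4-fluorophenyl member comes to a barrier of 17.1 kcal/mol in electronic energy, the fluoro member to one of 19.8 kcal/mol; between the two lies a gap of 2.7 kcal/mol, the 4-fluorophenyl member being the lower.

The 4-fluorophenyl member's barrier stands at 17.3 kcal/mol and the fluoro member's at 20.1 kcal/mol in free energy; the gap is 2.8 kcal/mol, and the lower barrier is the 4-fluorophenyl member's.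

Going from electronic energy to free energy, the barrier of the 4-fluorophenyl member moves by +0.2 kcal/mol, that of the fluoro member by +0.3 kcal/mol; with its sign, as the fluoro member's barrier less the 4-fluorophenyl member's, the gap reads +2.7 kcal/mol and then +2.8 kcal/mol: a move of 0.1 kcal/mol.

Taking the counted pairs of the class together, 132 pairs of 107 reactions, the sizes of the moves have these medians: 0.5 kcal/mol for a barrier, 0.3 kcal/mol for a gap; for eight of ten gaps the move is 0.6 kcal/mol or less; 98 of the pairs have a gap that is called in electronic energy: in free energy the order is kept in 93 of these, turned round in none and too close to call in 5; the count takes in this pair too.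

Turning to a further pair of the class, carry the gap over from electronic energy to free energy unchanged and allow 0.6 kcal/mol, which covers eight cases of ten; a single barrier moves further, though by less than twice as much: 0.5 kcal/mol in the median against 0.3 kcal/mol; none of these numbers says how accurate the harmonic treatment is.

For this pair the gap's move is 0.1 kcal/mol: within the 0.6 kcal/mol that covers eight cases of ten; the 4-fluorophenyl member has the lower barrier in electronic energy and in free energy alike: the order holds.

How often such an estimate holds was counted on some computed cases of the class; for further cases it may hold less often.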